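The bonds to be made and broken can be read straight off the drawing, `CC[CH:6]=[N+:9]=[N-:8].FC(F)[C:2]#[CH:4]>>CC[C@H:6]1[N:9]=[N:8][C:2](C(F)F)=[CH:4]1`. On the left stands diazopropane, a chain of C6, N9 and N8: C6 carries an ethyl group and one hydrogen, N9 in the middle has the formal plus charge, and N8 at the end has the formal minus charge. Its partner is difluoropropyne, with a triple bond between C2 and C4: C2 carries the difluoromethyl group, and C4 at the end of the chain carries one hydrogen. Two bonds have to be made: C6-C4 forms, joining the diazo carbon to the hydrogen-bearing end of the alkyne, and N8-C2 forms, joining the end nitrogen to the carbon with the difluoromethyl group. No bond breaks outright. C6-N9 drops to a single bond, and C4-C2 drops to a double bond. What is new in the product is a five-membered ring, in which the formal charges on N9 and N8 are gone and C6 is a saturated carbon, drawn with one definite handedness.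

A card (a summary in numbers, counted over reactions of one class) of this reaction's class rests on 48 reactions that we have computed ourselves; each is, as drawn, a 1,3-dipolar cycloaddition of a diazo compound to an alkyne; these reactions all pair a diazo compound with a terminal alkyne; the card takes, of each reaction, the path that bonds the substituted carbon of the alkyne to the nitrogen end of the dipole. What changes across the card's reactions: the group on the diazo carbon and the group on the triple bond; apart from that they are drawn alike. Measured from the separated molecules, every barrier here is an electronic energy at ωB97M-V/def2-TZVP//B3LYP-D3(BJ)/def2-SVP in the gas phase. The card's median barrier is 15.1 kcal/mol, and eight of ten of its barriers lie between 11.1 kcal/mol and 18.4 kcal/mol. The card's test on itself: each member is left out in turn and given the median of the others; the mean absolute error is 2.2 kcal/mol, and 44% of the estimates lie within two kcal/mol. For this reaction the estimate, the median of the other members, is 15.2 kcal/mol. The calculation on this reaction itself puts the barrier at 10.0 kcal/mol. That lies under the lower end of the span of the card's middle eight tenths. By 5.2 kcal/mol the estimate is too high: a miss larger than the card's mean error, 2.2 kcal/mol. At the saddle point, C6-C4: between 2.15 Å and 2.25 Å in eight of ten of the card's reactions, 2.21 Å by the card's estimate, 2.23 Å in the calculation; N8-C2: between 2.30 Å and 2.54 Å in eight of ten of the card's reactions, 2.38 Å by the card's estimate, 2.40 Å in the calculation.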